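What could the forecaster see, and what was hidden? It had the two drawn molecules, the bonds that change, and the method; it had no energy and no geometry from the calculation. The drawings say this much: partner A is `O[C:9]1([OH:1])[CH2:3]N1`, which bears O1, H1, C3 and C9, and partner B is `[CH2:5]=[CH:4]C`, which bears C4 and C5. Partner A is a three-membered ring made of C9, C3 and a nitrogen, and C9 carries two hydroxyl groups. One of these is O1 with H1. In the step C5-H1 forms, C4-C3 forms, O1-H1 breaks and C3-C9 breaks, and the product `CC(C)CNC(=O)O` is an open chain. The reacting atoms close a ring of six atoms at the transition state.

How did the forecaster get from there to its guesses? The forecaster reasoned that the opening of the small ring would help the step along. It thought that C9, with two oxygens and a nitrogen on it, would be stabilised as it becomes carbonyl-like. Against this the forecaster argued that the hydroxyl hydrogen should be reluctant to leave and that the alkene should offer no help. It reasoned that a carbon-carbon bond has to break while a hydrogen moves, so the barrier should lie above that of a simple ene reaction but below that of an unassisted insertion. The forecaster expected C3-C9 to be stretched a long way, since the ring opening was thought to drive it on. The new C4-C3 contact should, in the forecaster's view, still be long, as in a pericyclic transition state. Breaking and forming were expected to be comparably advanced, so the forecaster pictured a central transition state.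

What has to be known now? To begin with, the geometry of the saddle point. For the ring bond, the optimised structure has a C3-C9 distance of 1.48 Å at the reactant end of the path and then a C3-C9 distance of 1.72 Å at the transition state. The forecast of 2.10 Å for C3-C9 was 0.38 Å too long. The carbon-carbon contact between the partners comes next, and here the calculation finds a C4-C3 distance of 2.43 Å. On this distance: the forecast of 2.25 Å for C4-C3 was 0.18 Å too short.

What moves in the imaginary mode? There is a single imaginary frequency of 1025i cm-1; O1-H1 makes up 52% of the stretching of the four forming and breaking bonds in the imaginary mode, and C5-H1 makes up 43% of the stretching of the four forming and breaking bonds in the imaginary mode.

How high is the climb? An energy needs its convention: the level is ωB97M-V/def2-TZVP//B3LYP-D3(BJ)/def2-SVP in the gas phase and the energies are given in electronic energy, unless something else is named; a barrier is counted from the separated molecules. Computed in this way, the step has a barrier of 41.7 kcal/mol in electronic energy above the separated molecules at ωB97M-V/def2-TZVP//B3LYP-D3(BJ)/def2-SVP in the gas phase. As for the height, the blind forecast of 38.0 kcal/mol for the barrier in electronic energy above the separated molecules at ωB97M-V/def2-TZVP//B3LYP-D3(BJ)/def2-SVP in the gas phase was 3.7 kcal/mol too low.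

How far have the bonds come at the top? A measure is needed: bond orders are Wiberg bond orders in the IAO basis and charges are IAO charges, at B3LYP-D3(BJ)/def2-SVP. For the hydrogen, O1-H1 has covered 59% of the way to its product bond order at the transition state, and C5-H1 has covered 55% of the way to its product bond order. For the carbon skeleton, C3-C9 has covered 37% of the way to its product bond order, and C4-C3 has covered 29% of the way to its product bond order. Over the whole set, on average the four forming and breaking bonds stand at 45% of their change in bond order. Where on the path does that put the saddle point? The blind forecast that the transition state would be central holds: the transition state is central.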